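Start with what the forecaster could see: the drawn structures, the bonds that change, the level, the medium and the question asked. What could it not see? Any number of the calculation. You get the same view, so take the step as it was drawn: `CCC[C:7]1=[C:3](C)[CH2:1]O[CH2:8]1>>CCC[c:7]1[c:3](C)[cH:1]o[cH:8]1.[H][H]`.

The step drawn here, read from left to right, is a loss of dihydrogen from a five-membered ring (a 1,4-elimination across the ring).

Read the left side with care. The reactant is a ring of five atoms, four carbons and one oxygen. Going round from the oxygen, you meet C1, C3, C7 and C8, and you come back to the oxygen. C3 and C7 are joined by the double bond of the ring. C3 carries the methyl group and C7 the propyl group. H1 stands on C1 and H8 stands on C8. Now look at the right side: H1-C1 and C8-H8 break, and H1-H8 forms.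

How high should the climb be? The forecaster reasoned that two strong carbon-hydrogen bonds would have to stretch a good deal before the new bond between the hydrogens could pay for them, and mistook that bond for a weak one, though the bond in dihydrogen is stronger than either of the two that break. It reasoned that this stretching would set the height of the barrier. The forecaster judged the propyl and methyl groups a weak influence, since neither stood on a carbon losing hydrogen. It expected the ring oxygen to weaken the two breaking bonds slightly. The forecaster concluded with one figure for the barrier.

And what should the saddle point look like? The forecaster pictured the two carbon-hydrogen bonds as partly broken and the bond between the hydrogens as largely formed, since that bond was expected to form fast as the hydrogens approached. It guessed one length for C8-H8 and one for H1-H8. The forecaster concluded that the transition state would be central.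

Now you can turn to the calculation. What follows is electronic energy at ωB97M-V/def2-TZVP on geometries from B3LYP-D3(BJ)/def2-SVP in the gas phase, with each barrier counted from the minimum at the reactant end of the path, wherever nothing else is named.

What separates the two ends of the path? The step carries a 14.1 kcal/mol reaction energy at ωB97M-V/def2-TZVP//B3LYP-D3(BJ)/def2-SVP in the gas phase, in electronic energy, between the minima at the two ends of the path. Does the medium move the climb? Going from the gas phase to the SMD (solvation model based on density) continuum model of acetonitrile at B3LYP-D3(BJ)/def2-SVP, in electronic energy, moves the barrier, counted from the reactant at its lowest located minimum, by 0.0 kcal/mol: the two values count as about the same. Try the other medium on the same terms. Going from the gas phase to the SMD (solvation model based on density) continuum model of toluene at B3LYP-D3(BJ)/def2-SVP, in electronic energy, moves the barrier, counted from the reactant at its lowest located minimum, by 0.1 kcal/mol: the two values count as about the same.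

How high is the saddle point, then, method by method? One set of structures, the saddle point and the minima on both sides as optimised at B3LYP-D3(BJ)/def2-SVP, gives a barrier in electronic energy above the minimum at the reactant end of the path in the gas phase of 51.4 kcal/mol at B3LYP-D3(BJ)/def2-SVP, 56.1 kcal/mol at M06-2X/6-311+G(d,p), 50.5 kcal/mol at PBE0-D3(BJ)/def2-SVP, 54.7 kcal/mol at ωB97X-D/def2-SVP and 54.4 kcal/mol at ωB97M-V/def2-TZVP. The blind forecast of 50.0 kcal/mol for the barrier in electronic energy above the minimum at the reactant end of the path at ωB97M-V/def2-TZVP//B3LYP-D3(BJ)/def2-SVP in the gas phase came out 4.4 kcal/mol too low.

Next come the distances, bond by bond. Begin with the bond from C8 to its hydrogen: the path runs from C8-H8 at 1.11 Å at the reactant end of the path to C8-H8 at 1.51 Å at the transition state. The forecast of 1.48 Å for C8-H8 came out 0.03 Å too short, which counts as a hit. What about the matching bond on the other side of the oxygen? H1-C1 at the transition state, 1.51 Å, and C8-H8, 1.51 Å, are about the same.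

Then take the new bond. The finished hydrogen molecule has H1-H8 at 0.76 Å at the product end of the path, and the saddle point has H1-H8 at 1.06 Å at the transition state. The forecast of 0.98 Å for H1-H8 came out 0.08 Å too short, which counts as a hit.

How far has each bond come? The bond orders are of Wiberg's kind, in the IAO basis and the charges are IAO charges, at B3LYP-D3(BJ)/def2-SVP. The three bonds that form or break show a bond order of 0.46 for H1-C1 at the transition state, a bond order of 0.46 for C8-H8 and a bond order of 0.43 for H1-H8. Inside the ring you find a bond order of 1.23 for C1-C3, a bond order of 1.22 for C7-C8 and a bond order of 1.55 for C3-C7.

Can you follow the two hydrogens by charge as well? The reactant has a charge of 0.11 e on H1 at the reactant end of the path, and the saddle point has a charge of -0.01 e on H1 at the transition state. Its partner starts with a charge of 0.11 e on H8 at the reactant end of the path and reaches a charge of -0.01 e on H8 at the transition state.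

What does the whole path look like? The path has a single stage, and along the path C8-H8 and H1-C1 change together. At the transition state, C8-H8 and H1-C1 are about equally far along. Put each bond on its own scale. H1-C1 stands at 51% of its change in bond order at the transition state, and C8-H8 stands at 51% of its change in bond order. H1-H8 stands at 43% of its change in bond order. That is less far along than the largely formed bond that the forecaster pictured. On average the three forming and breaking bonds stand at 48% of their change in bond order. The blind forecast that the transition state would be central holds: the saddle point is central.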